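`C[C:10](=[O:3])[C:5](C1CCC1)=[C:8]=[O:2].C[CH:6]=[O:7]`

Which bonds have to be made and broken, with O3-C6 and C8-O7 as the new ones? You can read them off this reaction: `C[C:10](=[O:3])[C:5](C1CCC1)=[C:8]=[O:2].C[CH:6]=[O:7]>>C[C:10]1=[C:5](C2CCC2)[C:8](=[O:2])[O:7][C@H:6](C)[O:3]1`. As drawn, from left to right, this step is a [4+2] cycloaddition of an alpha-oxoketene with a carbonyl compound to a 1,3-dioxin-4-one. What are you looking at in each molecule? The alpha-oxoketene `C[C:10](=[O:3])[C:5](=[C:8]=[O:2])C1CCC1` has its ketene carbon C8 bearing O2 and double-bonded to C5, and C5 carries a cyclobutyl ring and the acetyl carbon C10, which holds a methyl group and the carbonyl oxygen O3. The carbonyl compound `C[CH:6]=[O:7]` is acetaldehyde: its carbon C6 bears a methyl group and a hydrogen and is double-bonded to O7. What gets broken? No atom leaves its partner. O3-C10, C5-C8 and C6-O7 each drop to a single bond, while C10-C5 rises to a double bond. And what do you get? The product `C[C:10]1=[C:5](C2CCC2)[C:8](=[O:2])[O:7][C@H:6](C)[O:3]1` is a six-membered ring running through O3, C10, C5, C8, O7 and C6. In it, C6 carries two oxygens, O3 and O7, beside its methyl group and hydrogen, and it is drawn with a defined configuration. As its zero a barrier has the separated molecules; every barrier here is an electronic energy at B3LYP-D3(BJ)/def2-SVP; the structures are the gas-phase ones throughout, and a solvent model is laid on them in single-point calculations. For this step a barrier of 2.4 kcal/mol in the gas phase stands beside one of 5.2 kcal/mol in a conductor-like polarizable continuum model of acetonitrile, and the shift is +2.8 kcal/mol. Taking the 86 counted steps of the class together, the same change of medium shifts the barrier by +2.6 kcal/mol in the median, and by +1.2 kcal/mol to +3.4 kcal/mol in eight of ten; this step, itself counted, lies within that span. With a further step of the class in view, add 2.6 kcal/mol to its barrier in the gas phase to estimate the one in the conductor-like model of acetonitrile; the margin on that is 1.4 kcal/mol, the farthest that the span runs from its median; what the margin covers is the shift's spread among the counted steps, not a model's error; more than half of the median shift is margin here (1.4 kcal/mol of 2.6 kcal/mol): the direction carries to a further step, the size much less so. On the present step 2.4 kcal/mol plus 2.6 kcal/mol comes out at 5.0 kcal/mol; the barrier computed in the conductor-like model of acetonitrile is 5.2 kcal/mol, a distance of 0.2 kcal/mol, inside the margin; without the 2.6 kcal/mol of the rule the gap is 2.8 kcal/mol.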